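The forecaster could see the structures, the two bonds that change, the level and the medium, but it could see no number of the calculation. The reaction as drawn is `[C@H]12C[N:2](C)C[C@@H]2CN(/C(c2[nH]c3ccc(F)c(C)c3n2)=N/[H])C1.[CH2:6]([Br:3])c1ccc(F)cc1>>[H]/N=C(\c1nc2c(C)c(F)ccc2[nH]1)N1C[C@@H]2C[N@+:2](C)([CH2:6]c3ccc(F)cc3)C[C@@H]2C1.[Br-:3]`. As drawn, the step is an SN2 attack on an alkyl halide by a tertiary amine. The substrate contains a bicycle of two fused five-membered rings, each with one nitrogen. One of these nitrogens is bonded to the carbon of the imine group, and that carbon also bears the substituted benzimidazole. The other ring nitrogen is N2, which carries the methyl group. In the fluorobenzyl bromide, C6 is the methylene carbon between the fluorinated benzene ring and Br3. N2-C6 forms and C6-Br3 breaks, which leaves a positive formal charge on N2 and a bromide anion.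

The forecaster reasoned that the two neutral reactants give charged products, so the transition state should carry strong charge separation. It judged N2 to be a strongly basic amine and bromide to be a good leaving group. The benzene ring was thought to delocalise the charge developing at C6. The forecaster argued that these features should lower the barrier. It reasoned that joining two molecules into one should add a cost in free energy to the electronic barrier. The forecaster expected charge separation to push the bromide outward, stretching C6-Br3 beyond its normal length. It also expected N2-C6 to be longer than a finished ammonium bond.

Energies and coordinates stem from a neural network potential named OrbMol v2. The zero is the isolated molecules, with gas-phase free energy (low modes treated after Grimme, at 298 K and 1 atm), except where stated. The calculation finds a barrier of 33.3 kcal/mol. The blind guess of 24.0 kcal/mol for the barrier ended up 9.3 kcal/mol too low. The path started from one initial conformer.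

The charges and the Wiberg bond orders are from GFN2-xTB. For the bond between N2 and C6, the saddle point shows a bond order of 0.33 for N2-C6 at the saddle point. The product has N2-C6 of length 1.53 Å in the path's last minimum, and the saddle point has N2-C6 measuring 2.04 Å at the saddle point. The guess of 2.12 Å for N2-C6 was 0.08 Å too long.

Turning to the bond to bromine, the saddle point shows a bond order of 0.46 for C6-Br3. The reactant has C6-Br3 measuring 1.97 Å at the start of the path, and the saddle point has a C6-Br3 distance of 2.59 Å at the saddle point. The guess of 2.50 Å for C6-Br3 ended up 0.09 Å too short. The potential stands in for ωB97M-V/def2-TZVPD.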